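A: In `C[CH:4](C)[C@@H:8](C=O)[O:3][CH:6]=[O:1]`, C8 carries an aldehyde group and the ester oxygen O3, and its neighbour C4 carries two methyl groups and H4. O3 is bonded to C6, and C6 is double-bonded to O1.

B: What happens to those atoms in the step as drawn?

A: The whole step reads `C[CH:4](C)[C@@H:8](C=O)[O:3][CH:6]=[O:1]>>C[C:4](C)=[CH:8]C=O.[O:3]=[CH:6][OH:1]`. The step drawn here, read from left to right, is an ester pyrolysis (syn elimination of an acid from a carboxylic or carbonic ester).

B: Which bonds change?

A: The H4-O1 bond forms, while H4-C4 and C8-O3 break. C4-C8 rises to a double bond, O3-C6 rises to a double bond, and C6-O1 drops to a single bond. At the transition state the reacting atoms form a ring of six atoms, and the aldehyde carbonyl group is s-cis to the forming C4-C8 double bond.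

B: What would someone with only the structures expect of the climb?

A: The forecaster reasoned that the step should be demanding because a carbon-hydrogen bond and a carbon-oxygen bond would be partly broken at once. It reasoned that the two methyl groups on C4 should stabilise partial positive character there, a mistaken premise, since in an ester pyrolysis that character builds mainly on the carbon that loses the oxygen, here C8. The forecaster expected the aldehyde group on C8 to lower the cost through conjugation with the new double bond. It judged the formate group to be a good partner because its carbonyl oxygen should be basic enough to accept the hydrogen.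

B: And the energy of the products?

A: The forecaster argued that the reaction should be uphill in electronic energy, and that conjugation and alkyl substitution should make it less so than for a plain ester.

B: How high is the climb in the calculation?

A: Energies are given in electronic energy at ωB97M-V/def2-TZVP//B3LYP-D3(BJ)/def2-SVP in the gas phase and a barrier is counted from the reactant at its lowest located minimum, unless something else is named. The calculation gives a barrier of 56.1 kcal/mol at ωB97M-V/def2-TZVP//B3LYP-D3(BJ)/def2-SVP in the gas phase, in electronic energy, above the reactant at its lowest located minimum. The blind forecast of 41.0 kcal/mol for the barrier in electronic energy above the reactant at its lowest located minimum at ωB97M-V/def2-TZVP//B3LYP-D3(BJ)/def2-SVP in the gas phase turned out 15.1 kcal/mol too low.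

B: Where else can the count start?

A: A second count comes to a barrier of 55.1 kcal/mol at ωB97M-V/def2-TZVP//B3LYP-D3(BJ)/def2-SVP in the gas phase, in electronic energy, above the minimum at the reactant end of the path.

B: What do other levels make of the same structures?

A: One set of structures, the saddle point and the minima on both sides as optimised at B3LYP-D3(BJ)/def2-SVP, gives a barrier in electronic energy above the reactant at its lowest located minimum in the gas phase of 50.0 kcal/mol at B3LYP-D3(BJ)/def2-SVP, 55.3 kcal/mol at ωB97X-D/6-311+G(d,p), 56.2 kcal/mol at ωB97X-D/def2-SVP, 55.7 kcal/mol at ωB97X-D/def2-TZVP and 56.1 kcal/mol at ωB97M-V/def2-TZVP.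

B: And set against the level of the geometries?

A: Taking them one by one, in electronic energy in the gas phase, the change from B3LYP-D3(BJ)/def2-SVP to ωB97X-D/6-311+G(d,p)//B3LYP-D3(BJ)/def2-SVP raises the barrier, counted from the reactant at its lowest located minimum, by 5.3 kcal/mol. Next, in electronic energy in the gas phase, the change from B3LYP-D3(BJ)/def2-SVP to ωB97X-D/def2-SVP//B3LYP-D3(BJ)/def2-SVP raises the barrier, counted from the reactant at its lowest located minimum, by 6.2 kcal/mol. Lastly, in electronic energy in the gas phase, the change from B3LYP-D3(BJ)/def2-SVP to ωB97X-D/def2-TZVP//B3LYP-D3(BJ)/def2-SVP raises the barrier, counted from the reactant at its lowest located minimum, by 5.7 kcal/mol.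

B: Where does the step lead?

A: The step has a reaction energy of 12.0 kcal/mol at ωB97M-V/def2-TZVP//B3LYP-D3(BJ)/def2-SVP in the gas phase, in electronic energy, between the separate, relaxed molecules of the two sides. The blind forecast of 10.0 kcal/mol for the reaction energy in electronic energy between the separate, relaxed molecules of the two sides at ωB97M-V/def2-TZVP//B3LYP-D3(BJ)/def2-SVP in the gas phase turned out 2.0 kcal/mol too low, which counts as a hit.

B: And along the path itself?

A: The path has a reaction energy of 6.1 kcal/mol at ωB97M-V/def2-TZVP//B3LYP-D3(BJ)/def2-SVP in the gas phase, in electronic energy, between the minima at the two ends of the path. The calculation also has a reaction energy of 4.7 kcal/mol at B3LYP-D3(BJ)/def2-SVP in the gas phase, in electronic energy, between the minima at the two ends of the path.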